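Question: describe how the four-membered ring of `C[C@@H:5]1[CH-:7][C:9](=[CH2:6])[N@@+:2]1(C)O` opens to give `C/[CH:5]=[CH:7]/[C:9](=[CH2:6])[N:2](C)O`, and locate the transition state on the path.

Start with the reactant as drawn. The ring has four atoms: N2, C5, C7 and C9. N2 carries a formal positive charge and bears a methyl group and a hydroxyl group besides its two ring bonds. C5 is a stereocentre with a methyl group and one hydrogen. C7 is the ring carbon with the formal negative charge and one hydrogen; it stands between C5 and C9. C9 is bonded to N2 and C7 within the ring, and it holds the methylene carbon C6 outside the ring through a double bond.

Now the product. It is an open chain, and neither formal charge remains. N2 keeps its methyl group, its hydroxyl group and its bond to C9. N2-C5 breaks, and this is the only bond of the drawing that disappears. C7-C5 rises to a double bond, drawn with the trans arrangement of the methyl group and C9. C9 still holds C6 by a double bond, so the chain is a diene with the nitrogen group on C9. The atoms that take part are the four ring atoms themselves.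

Three things are open. How high is the energy at the top of the path? Where in the course of the bond changes does the top lie? How long is N2-C5 there, and what is left of it at the product end?

Two conventions are needed for what comes next. For the energies, energies are given in electronic energy at B3LYP-D3(BJ)/def2-SVP in the gas phase, unless something else is named, and a barrier is counted from the minimum at the reactant end of the path. For the bonding, the charges are IAO charges and the bond orders are of Wiberg's kind, in the IAO basis.

The bond to watch is the one between the charged nitrogen and the methyl-bearing carbon. Going along the path from the reactant end to its top, the calculation finds that at 26% of the stretch of the path in which the bonds change the electronic energy at B3LYP-D3(BJ)/def2-SVP in the gas phase is 7.7 kcal/mol above the minimum at the reactant end of the path, with N2-C5 at 1.86 Å (bond order 0.57). As for the place of the top, the transition state lies at 26% of the stretch of the path in which the bonds change, and judged by how far the bond changes have come, the transition state is early. The calculation gives for the ring opening a barrier of 7.7 kcal/mol in electronic energy above the minimum at the reactant end of the path at B3LYP-D3(BJ)/def2-SVP in the gas phase. On the same geometries a second level gives a barrier of 9.8 kcal/mol in electronic energy above the minimum at the reactant end of the path at ωB97M-V/def2-TZVP//B3LYP-D3(BJ)/def2-SVP in the gas phase.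

How far along does the breaking bond reach the midpoint of its change? The calculation finds that N2-C5 reaches half of its change at 35% of the stretch of the path in which the bonds change. Does the path pause anywhere between ring and chain? According to the calculation, the path has a single stage.

What remains is the product end, where the thing to look at is the distance between N2 and C5 in the opened chain, along with the energy there. The calculation finds that at 99% of the stretch of the path in which the bonds change the electronic energy at B3LYP-D3(BJ)/def2-SVP in the gas phase is -20.3 kcal/mol above the minimum at the reactant end of the path, with N2-C5 at 2.44 Å (bond order 0.05).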